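`FC(F)(F)[C:3]#[N+:8][O-:4].C/[CH:7]=[N:9]/C`

Two bonds have to be made here, C3-N9 and O4-C7, and the whole job is drawn in one line: `FC(F)(F)[C:3]#[N+:8][O-:4].C/[CH:7]=[N:9]/C>>C[C@@H:7]1[O:4][N:8]=[C:3](C(F)(F)F)[N:9]1C`. The step drawn here, read from left to right, is a 1,3-dipolar cycloaddition of a nitrile oxide to an imine. Partner A is `[O-:4][N+:8]#[C:3]C(F)(F)F`, which bears C3, O4 and N8, and partner B is `C/[CH:7]=[N:9]/C`, which bears C7 and N9.

Reading the drawing as I read any scheme on a colleague's whiteboard, C3 carries the trifluoromethyl group and is triple-bonded to N8, and N8 carries O4, which bears the negative charge. On the other side, C7 carries a methyl group and one hydrogen, N9 carries a methyl group, and those two atoms are joined by a double bond. The product is `C[C@@H:7]1[O:4][N:8]=[C:3](C(F)(F)F)[N:9]1C`, a ring of five atoms. Walking round that ring, the drawing gives C7, O4, N8, C3, N9 and back to C7. In it the triple bond C3-N8 has become a double bond, and N9-C7 drops to a single bond.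

So the questions for anyone planning this coupling are plain. Do the two new bonds grow in step, or does one run ahead? Is there an intermediate to worry about, with one new bond and a dangling end? Which partner supplies the electrons? How high is the climb, and where does the step end?

Start at the saddle point, which the calculation locates with a single imaginary frequency of 401i cm-1. The optimised structure there has 1.93 Å for C3-N9 and 3.12 Å for O4-C7 at the transition state. For comparison, the finished ring has C3-N9 measuring 1.38 Å at the product end of the path and O4-C7 measuring 1.43 Å.

Lengths are one ruler and bond orders another: by bond order is meant the Wiberg bond order in the IAO basis, by charge the IAO charge, at B3LYP-D3(BJ)/def2-SVP. The bond order of C3-N9 at the transition state, 0.37, is larger than that of O4-C7, 0.06. Put as progress, C3-N9 has covered 33% of the way to its product bond order at the transition state, and O4-C7 has covered 6% of the way to its product bond order. The bonds already drawn in the partners show a bond order of 2.02 for C3-N8, a bond order of 1.80 for N9-C7 and a bond order of 1.43 for O4-N8. On average the two forming bonds stand at 20% of their change in bond order, and this is an early transition state.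

Now the sequence of events. Along the path C3-N9 changes before O4-C7, and the path runs in two stages through a single transition state, with no minimum between them.

Two orbital gaps bear on the question of who gives. The gap from the HOMO of partner B to the LUMO of partner A at B3LYP-D3(BJ)/def2-SVP, 5.8 eV, is smaller than the gap from the HOMO of partner A to the LUMO of partner B at B3LYP-D3(BJ)/def2-SVP, 8.4 eV. The charges on the two molecules settle the direction: partner B has given up 0.26 e of charge at the transition state, and partner A has taken up 0.26 e of charge at the transition state.

That leaves the energy, the figure a synthetic chemist looks for. Unless something else is named, an energy here is an electronic energy at M06-2X/def2-TZVP on geometries from B3LYP-D3(BJ)/def2-SVP in the gas phase, and a barrier is counted from the complex of the two partners. The climb to the saddle point comes out as a 13.1 kcal/mol barrier in electronic energy above the complex of the two partners at M06-2X/def2-TZVP//B3LYP-D3(BJ)/def2-SVP in the gas phase. And for the end of the step, the calculation has a -44.1 kcal/mol reaction energy in electronic energy between the minima at the two ends of the path at M06-2X/def2-TZVP//B3LYP-D3(BJ)/def2-SVP in the gas phase.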